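The groups can be read off the step as drawn: `C/[CH:3]=[CH:5]/[CH2:1][SiH2:9]c1ccccc1Cl>>C[C@H:3]([CH:5]=[CH2:1])[SiH2:9]c1ccccc1Cl`. As drawn, from left to right, this step is a 1,3-silyl shift of an allylsilane.

Which groups sit on the three carbons of the allyl unit? C3 carries a methyl group and one hydrogen, and a double bond joins it to C5. C5 carries one hydrogen and stands between C3 and C1. C1 is a methylene carbon, joined by single bonds to C5 and to silicon. The double bond is drawn trans, with the methyl group and C1 across it from each other.

What sits on silicon? Si9 carries two hydrogens, C1 and an aryl group: a phenyl ring with a chlorine atom on the ring carbon next to the one bonded to silicon. The aryl group and both hydrogens on Si9 are drawn alike on the two sides of the reaction.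

Which bonds change? Si9-C1 breaks and Si9-C3 forms, so one bond to silicon is lost and one new bond to silicon appears. C5-C3 drops to a single bond, and C1-C5 rises to a double bond. The three carbons stay linked in the same sequence.

What is new in the product? C1 and C5 now make up a vinyl group, with C1 as its methylene end. C3 now bears silicon, the methyl group, one hydrogen and C5. These are four different groups, and C3 is a stereocentre, drawn with one configuration.

The geometries come from B3LYP-D3(BJ)/def2-SVP; the barriers, electronic energies in the gas phase, count from the reactant at its lowest located minimum. 47.9 kcal/mol at M06-2X/def2-TZVP, 49.5 kcal/mol at ωB97M-V/def2-TZVP: this step's barrier moves by +1.6 kcal/mol between the two. Over 138 steps of the class, computed alike, that change has a median of +1.5 kcal/mol; its middle eight tenths run from +1.1 kcal/mol to +2.0 kcal/mol: this step lies inside that span. The barrier at M06-2X/def2-TZVP with the class's median added came within 0.5 kcal/mol of the barrier at ωB97M-V/def2-TZVP in eight of ten or more of these steps: allow for as much on a next step of the class. On this step itself 47.9 kcal/mol with the median added gives 49.4 kcal/mol, 0.1 kcal/mol from the 49.5 kcal/mol at ωB97M-V/def2-TZVP: within that allowance; taken as it is, the barrier at M06-2X/def2-TZVP misses that at ωB97M-V/def2-TZVP by 1.6 kcal/mol; this step is itself among the 138 steps counted.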